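`COC(=O)[N-:5]/[N+:3](C)=[N:9]/C.CC[C:4]#[CH:8]`

The bonds to make, N9-C4 and N5-C8, join the labelled atoms of `COC(=O)[N-:5]/[N+:3](C)=[N:9]/C.CC[C:4]#[CH:8]>>CC[C:4]1=[CH:8][N:5](C(=O)OC)[N:3](C)[N:9]1C`. The step drawn here, read from left to right, is a 1,3-dipolar cycloaddition of an azimine to an alkyne. The azimine `COC(=O)[N-:5]/[N+:3](C)=[N:9]/C` is an open chain of three nitrogens, N5, N3 and N9. N5 carries the negative formal charge and a methoxycarbonyl group. N3, in the middle, carries the positive formal charge and a methyl group, and N9 carries a methyl group and is double-bonded to N3. The alkyne `CC[C:4]#[CH:8]` has its triple bond between C4, which bears an ethyl group, and C8, which bears a hydrogen. N9-N3 drops to a single bond. The product `CC[C:4]1=[CH:8][N:5](C(=O)OC)[N:3](C)[N:9]1C` is a five-membered ring of C4, C8, N5, N3 and N9, with no formal charge on any atom, and C4-C8 is a double bond in it. The drawing fixes the orientation: the ring nitrogen with the methoxycarbonyl group is bonded to the carbon with the hydrogen, and the ring nitrogen N9 is bonded to the carbon with the ethyl group. Barriers are heights above the separated molecules; a solvent model enters by single points alone, on the geometries optimised in the gas phase; one level serves throughout, B3LYP-D3(BJ)/def2-SVP, and the energies are electronic. From a conductor-like polarizable continuum model of acetonitrile to the SMD (solvation model based on density) continuum model of acetonitrile this step's barrier goes from 11.4 kcal/mol to 10.6 kcal/mol, a shift of -0.8 kcal/mol with the change of model. In the class as counted, 418 steps, the median shift of the barrier is -1.0 kcal/mol; eight of ten lie between -1.5 kcal/mol and -0.5 kcal/mol; this step belongs to those counted and lies within that span. With a further step of the class in view, the estimate of the barrier in the SMD model of acetonitrile is the value in the conductor-like model of acetonitrile less 1.0 kcal/mol, in most cases within 0.5 kcal/mol, the span's greatest distance from the median; the margin is as wide as the shift scatters in the class and says nothing of a model's accuracy. Carried out on this step, the rule gives 11.4 kcal/mol less 1.0 kcal/mol, that is 10.4 kcal/mol; in the SMD model of acetonitrile the calculation finds 10.6 kcal/mol, and that leaves 0.2 kcal/mol, inside the margin; with nothing taken off the gap would be 0.8 kcal/mol.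

How often such an estimate holds was counted on some computed cases of the class; for further cases it may hold less often.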